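`CC(C)Cc1cc[c:3]([N:4]=[N+:9]=[N-:1])[n:5]c1`

Which bond has to be made here, N5-N1 or another, and which has to be broken? Read it from the drawing: `CC(C)Cc1cc[c:3]([N:4]=[N+:9]=[N-:1])[n:5]c1>>CC(C)Cc1cc[c:3]2[n:4][n:9][n:1][n:5]2c1`. As drawn, from left to right, this step is an azide-tetrazole ring closure. On the left you have a six-membered pyridine ring with N5 as its ring nitrogen. The ring carbon opposite C3 carries an isobutyl group. C3 stands next to N5 and bears the azide chain: N4 sits on C3, N9 in the middle carries the formal plus charge, and N1 at the end carries the formal minus charge. On the right you have one bicyclic molecule with no formal charges. What is new? N5-N1 forms, and it is the one new bond; no bond is drawn as broken. It closes a five-membered tetrazole ring of C3, N4, N9, N1 and N5, with four nitrogens and one carbon. This ring shares the C3-N5 edge with the six-membered ring. C3-N4 gains double-bond character. And what sits at the reacting atoms? N5 has C3 and a ring carbon bearing hydrogen as its neighbours, and it takes N1 as a third partner. N1 starts with N9 as its one partner and ends with two. Both levels are run on one set of geometries, from B3LYP-D3(BJ)/def2-SVP; a reaction energy is the difference between the reactant and the product, each at its lowest located minimum; all energies are electronic energies in the gas phase. This step's reaction energy reads 1.5 kcal/mol at B3LYP/def2-SVP and 0.7 kcal/mol at B3LYP-D3(BJ)/def2-SVP: a shift of -0.8 kcal/mol. For this class (401 counted steps), the same change of level shifts the reaction energy by -0.8 kcal/mol in the median, by -1.2 kcal/mol to -0.3 kcal/mol in eight of ten; among those counted, this step lies inside that span. For a further step in this class, the class's rule gives its reaction energy at B3LYP-D3(BJ)/def2-SVP as the one at B3LYP/def2-SVP less 0.8 kcal/mol, with a margin of 0.5 kcal/mol (how far the span above reaches from its median); it is the shift's spread that the margin measures: how near either level comes to the true value is another matter. On this step 1.5 kcal/mol less 0.8 kcal/mol gives 0.7 kcal/mol, which is the value computed at B3LYP-D3(BJ)/def2-SVP to the tenth. This step's reaction energy is better taken from ωB97M-V/def2-TZVP, which on the same geometries gives -5.3 kcal/mol. In electronic energy the step is therefore downhill, not uphill.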